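How high is the barrier for this step at a cobalt centre, the kind of move a catalytic cycle leans on? Here is the step on paper: `[CoH:3]<-1(<-[CH:5](C[C@H](c2ccccc2)Nc2c3c(cccc3)ccc2)=[CH2:2]1)(<-[C-]#[O+])(<-[C-]#[O+])<-[C-:1]#[O+]>>[Co:3](<-[C-]#[O+])(<-[C-]#[O+])(<-[C-:1]#[O+])[C@H:5](C[C@H](c1ccccc1)Nc1c2c(cccc2)ccc1)[CH3:2]`. What happens here is a hydride shift from cobalt to the end carbon of a bound alkene. The metal is Co3, the hydrogen on it is H3, and the alkene is C5-C2, with C2 as its unsubstituted end. C5 carries the side chain, which ends in a carbon bearing a phenyl ring and a naphthylamine group. In the end structure C5 is bonded to Co3 and C2 has become a methyl group. Both energies and geometries come from OrbMol v2, which is a neural network potential; OrbMol v2 approximates ωB97M-V/def2-TZVPD, and a small network taught at this level on like steps corrected geometries and energies alike. In the starting complex Co3 bears three carbon monoxide ligands. C2-H3 forms, and Co3-H3 and Co3-C2 pass into an agostic contact. It is not drawn, but at the end H3 and C2 are still held by Co3, an agostic contact. The alkene starts lined up with the bond from Co3 to H3. On Co3, C1 starts opposite H3, and at the end it stands beside H3.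

The forecaster saw the structures, the type of step, the method and a remark on the start, but no number. The forecaster began from a metal with a full electron count and reasoned that insertion left an electron-poor alkyl with an open site, a loss partly repaid if the new C2-H3 bond, or another nearby bond, stayed agostically attached to the metal. It judged the bond to H3 weak and the strongly accepting carbonyls a help, and it expected hydrogen migration to be easy, with little reorganisation needed for an alkene already lined up with the metal-hydrogen bond. It reasoned that the substituent on C5, with its phenyl and naphthylamine groups, added some crowding at the metal in the branched alkyl and lifted the barrier slightly above that of a simple ethylene case. It also expected the bond to C1 to strengthen as the hydride left. The forecaster settled on a small barrier. It judged the energy balance nearly even, with a carbon-hydrogen bond and a metal-alkyl bond gained against the alkene's hold and the metal-hydride bond lost, and it reasoned that agostic help tipped the step mildly downhill. It expected an agostic saddle point, fairly early to central, with H3 still near the metal, only slightly stretched, and C2-H3 long.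

Now the calculation, and how the forecast stands against it. The zero is the starting form, in gas-phase electronic energy. The answer to the opening question is a 1.3 kcal/mol barrier. The barrier comes from a single starting conformer. For the barrier the forecast came to 6.0 kcal/mol, 4.7 kcal/mol too high. The second minimum sits 7.6 kcal/mol below the first, which leaves 8.9 kcal/mol for the reverse step. The guess for the end minus the start, -2.5 kcal/mol, was 5.1 kcal/mol too high.

Turn next to the geometry, starting with the hydrogen in transit. At the transition state C2-H3 is 1.68 Å, in the second minimum 1.17 Å. The guess of 1.68 Å for C2-H3 in the transition structure met the computed value. At the saddle point Co3-H3 is 1.49 Å; it is 1.48 Å in the first minimum and 1.74 Å in the second minimum. On Co3-H3 in the transition state the forecaster said 1.55 Å, which is 0.06 Å too long. The alkene carbons and their contacts with the metal come next. Co3-C2 measures 2.13 Å in the transition state, against 2.21 Å in the first minimum and 2.20 Å in the second minimum. Co3-C5 is 2.10 Å at the saddle and 1.97 Å in the second minimum. C5-C2 stands at 1.40 Å in the transition structure, against 1.36 Å in the first minimum and 1.50 Å in the second minimum. At the saddle point the angle C5-Co3-H3 comes to 90°, and the angle Co3-H3-C2 measures 84° at the transition state. In the first minimum Co3-C1 is 1.79 Å, at the transition state 1.78 Å, in the second minimum 1.78 Å.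

Keep the following in mind when you quote this step to the team. In one direction, forward or back, the barrier is near the method's error. Zero-point energy is left out of the electronic energies, while a hydrogen moves in this step. The complex was treated as a singlet throughout. One arrangement of the ligands was computed. No other reactive group of the molecule was examined. Which carbon ends on cobalt was set by the drawing and not found by the calculation.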